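`[CH2:2]=[CH:6]COc1[c:7]c(-c2nn3c(nccc3-c3cc(OC)c(OC)c(c3)OC)n2)ccc1OC`

The bonds to look at are C6-C7 and C2-C6, and the drawing says what has to happen to each: `[CH2:2]=[CH:6]COc1[c:7]c(-c2nn3c(nccc3-c3cc(OC)c(OC)c(c3)OC)n2)ccc1OC>>c1c(OC)c(OC)c(OC)cc1-c1n2c(ncc1)nc(n2)-c1ccc(c2OC[C@@H:6]([CH2:2])[c:7]12)OC`. C6-C7 forms as a new bond, and C2-C6 becomes a single bond; no bond breaks as drawn. C7 is an aryl ring carbon with no hydrogen on it. Its two ring neighbours are the carbon carrying the allyl oxygen and the carbon carrying the fused nitrogen heterocycle. C6 is the inner carbon of the allyl group, and C2 is its terminal methylene. A methoxy group sits next to the allyl oxygen on the same aryl ring. Read left to right, the step is a five-membered ring closure by an aryl radical on an allyl group. Before any energy, I want the geometry. How close do C6 and C7 have to come at the saddle point? How far has the C2-C6 double bond stretched there? For reference, the drawn double bond comes out with a C2-C6 distance of 1.32 Å at the reactant end of the path. In the calculation the two ring-forming carbons sit with a C6-C7 distance of 2.37 Å at the saddle, next to a C2-C6 distance of 1.34 Å at the transition state. The new ring has C6-C7 at 1.53 Å at the path's end and a C2-C6 distance of 1.49 Å at the path's end. Now for what a synthetic chemist asks next: how high is the step, and where does it finish? For the energies, the scale is gas-phase free energy (low modes treated after Grimme, 298 K, 1 atm), from the starting minimum. OrbMol v2 (a neural network potential) supplied energies and geometries. The calculation gives this step a barrier of 2.8 kcal/mol. The overall balance is a -35.0 kcal/mol reaction energy, between the two end minima. The path was traced from one starting conformer. The potential was built to copy ωB97M-V with def2-TZVPD.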